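`C[C:9]#[N+:3][O-:7].CO/[CH:4]=[CH:8]/C#N`

Five atoms make up the ring in which the bonds change: C9, N3 and O7 from one molecule, C4 and C8 from the other. Acetonitrile oxide, `C[C:9]#[N+:3][O-:7]`, supplies the unit of three. It is drawn with a triple bond between C9 and N3, a positive charge on N3 and a negative charge on O7. A methyl group sits on C9, and N3 and O7 carry no other group. The second molecule, `CO/[CH:4]=[CH:8]/C#N`, is methoxyacrylonitrile, an alkene with its double bond between C4 and C8. Each of these two carbons holds one hydrogen. C4 bears a methoxy group, attached through its oxygen, and C8 bears a cyano group, attached through its carbon. The two groups are drawn trans across the double bond.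

The whole change, as drawn, is a single step: `C[C:9]#[N+:3][O-:7].CO/[CH:4]=[CH:8]/C#N>>CO[C@H:4]1[C:9](C)=[N:3][O:7][C@@H:8]1C#N`. The methyl-bearing carbon C9 meets the methoxy-bearing carbon C4, and C9-C4 forms. The oxygen O7 meets the cyano-bearing carbon C8, and O7-C8 forms. In the same step, C9-N3 drops to a double bond and C4-C8 drops to a single bond. No atom leaves and no hydrogen moves, and the product as drawn carries no formal charges.

That product, `CO[C@H:4]1[C:9](C)=[N:3][O:7][C@@H:8]1C#N`, is an isoxazoline, a five-membered ring that reads O7, N3, C9, C4, C8 and back to O7. The ring oxygen and nitrogen stay bonded to each other. The methyl group stays on C9, a ring carbon that is double-bonded to N3. The methoxy group stays on C4, now a saturated ring carbon between C9 and C8. The cyano group stays on C8, which lies between C4 and the ring oxygen. C4 and C8 each keep their hydrogen, and both are drawn as stereocentres.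

A card of this reaction's class is counted over 33 reactions that we have computed ourselves, each with a path that joins its two ends; each is, as drawn, a 1,3-dipolar cycloaddition of a nitrile oxide to an alkene; all of them pair a nitrile oxide with an (E)-1,2-disubstituted alkene, and vary in the group on the nitrile oxide's carbon and in the (E) group on the beta carbon of the unsaturated nitrile. The level is ωB97M-V/def2-TZVP//B3LYP-D3(BJ)/def2-SVP in the gas phase, the energies are electronic, and a barrier counts from the separated molecules. The card's median barrier is 14.0 kcal/mol, and eight of ten of its barriers lie between 10.8 kcal/mol and 21.3 kcal/mol. How far such an estimate carries, the members show: left out in turn and given the median of the others, they are missed by 4.5 kcal/mol on the mean; for 9% of them the estimate lies within two kcal/mol. This reaction's own estimate, made without it, is 14.0 kcal/mol. Calculated, the barrier is 19.5 kcal/mol. That lies inside the span of the card's middle eight tenths. The estimate is 5.5 kcal/mol too low; this miss is larger than the card's mean error, 4.5 kcal/mol. At the saddle point, C9-C4: between 2.04 Å and 2.20 Å in eight of ten of the card's reactions, 2.14 Å by the card's estimate, 2.04 Å in the calculation; O7-C8: between 2.25 Å and 2.45 Å in eight of ten of the card's reactions, 2.31 Å by the card's estimate, 2.32 Å in the calculation. As judged by how far its bonds have changed, the saddle point is early.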